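The forecaster thought first of a methyl group that would have to change partners inside a small ring. The structures themselves set the frame. The reactant is `C=C(C)C(=O)N(C)O`, written with labels as `C=[C:3]([C:2](=O)[N:8](C)O)[CH3:7]`. In it the methyl carbon C7 is bonded to the alkene carbon C3, C3 is bonded to the carbonyl carbon C2, and C2 is bonded to N8, which also bears a methyl group and a hydroxyl group. The products are `C[N:8]([CH3:7])O` and `C=[C:3]=[C:2]=O`. Between the two drawings C7-N8 forms, C7-C3 breaks and N8-C2 breaks, and the four reacting atoms C3, C2, N8 and C7 make up a ring of four at the saddle point.

The forecaster reasoned that a methyl group has neither a lone pair nor a pi system with which to bridge two centres. It should therefore be held at the transition state by two weak partial bonds. The forecaster argued that the amide bond to be broken is strengthened by its carbonyl neighbour, and that the cumulated product would offer no help on the energetic side. The forecaster held that the hydroxyl group on nitrogen and the alkene at C3 could only trim the cost. A very high barrier was expected on this reasoning. For the geometry, the forecaster pictured the methyl group roughly equidistant in character between C3 and N8, with a stretched forming bond to nitrogen. The forecaster assumed that considerable cleavage of the amide bond would be needed for nitrogen to accept the methyl group, so that this bond should be strongly stretched as well. The forecaster concluded that the transition state would be central.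

The geometry comes before the energies. The calculation places C7-N8 at 2.09 Å and C7-C3 at 2.35 Å and N8-C2 at 1.48 Å at the transition state. For what follows on the bonds, by bond order is meant the Wiberg bond order in the IAO basis, by charge the IAO charge, at B3LYP-D3(BJ)/def2-SVP on the data set's geometries. At the saddle point the calculation gives a C7-N8 bond order of 0.42 at the transition state and a C7-C3 bond order of 0.43. For the amide bond it gives an N8-C2 bond order of 0.90, and for the bond between the carbonyl carbon and the alkene carbon a C2-C3 bond order of 1.25. On how far each bond to the methyl carbon has come: C7-N8 stands at 41% of its change in bond order, and C7-C3 stands at 58% of its change in bond order. For the amide bond, N8-C2 stands at 22% of its change in bond order. Two facts relate this bond to the other two: at the transition state, C7-N8 is further along than N8-C2, and at the transition state, N8-C2 is less advanced than C7-C3. As a measure over the whole ring, on average the three forming and breaking bonds stand at 40% of their change in bond order at the transition state, and the calculation gives a synchronicity of 0.77 at the transition state.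

The question of height needs a convention: the level is B3LYP-D3/TZVP in the gas phase and the energies are given in electronic energy, unless something else is named; a barrier is counted from the reactant as the data set optimised it on its own. The energies are the RGD1 data set's own, at B3LYP-D3/TZVP; the set assigned the saddle point to this reaction with a trained classifier and reports no path followed from it at a DFT level; bond orders and charges are ours, at B3LYP-D3(BJ)/def2-SVP on the data set's geometries. The calculation gives a barrier of 108.1 kcal/mol in electronic energy at B3LYP-D3/TZVP in the gas phase (above the reactant as the data set optimised it on its own). For the balance between the two sides it gives a reaction energy of 55.9 kcal/mol in electronic energy at B3LYP-D3/TZVP in the gas phase (between the molecules of the two sides, each as the data set optimised it on its own). The back reaction, in which the two products recombine, has a reverse barrier of 52.2 kcal/mol in electronic energy at B3LYP-D3/TZVP in the gas phase (above the separate products, each as the data set optimised it on its own).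

The verdicts can now be taken item by item. On the height: the blind forecast of 68.0 kcal/mol for the barrier in electronic energy at B3LYP-D3/TZVP in the gas phase (above the reactant as the data set optimised it on its own) came out 40.1 kcal/mol too low. On the forming bond to nitrogen: the blind forecast of 2.05 Å for C7-N8 at the transition state came out 0.04 Å too short, which counts as a hit. On the amide bond: the forecast of 1.95 Å for N8-C2 came out 0.47 Å too long. On the character of the saddle point: the blind forecast that the transition state would be central holds: this is a central transition state.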